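`F/[CH:4]=[CH:2]/[CH:8]=[CH2:7].O=C[C:1](Cl)=[CH2:9]`

Notes to self on this step. The diene has a fluorine on its end carbon C4, and its other end, C7, is a bare methylene. On the other partner C1 carries both a chlorine and the formyl group, and C9 is a methylene end. The reaction as drawn: `F/[CH:4]=[CH:2]/[CH:8]=[CH2:7].O=C[C:1](Cl)=[CH2:9]>>O=C[C@:1]1(Cl)[C@@H:4](F)[CH:2]=[CH:8][CH2:7][CH2:9]1`. As drawn, from left to right, this step is a Diels-Alder reaction. C4-C1 and C7-C9 are the two new bonds, and they close a ring of six atoms. C9-C1, C2-C4 and C7-C8 each drop to a single bond, and C8-C2 rises to a double bond. In the product C1 is a quaternary carbon, and it stands next to the fluorine-bearing C4.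

What should the structures alone suggest? The forecaster expected the formyl group and the chlorine to activate the alkene of the dienophile. It judged the fluorine's activation of the diene to be modest. The forecaster expected the quaternary centre forming at C1 to weigh against that activation. For the overall energy the forecaster expected a strong release, since two pi bonds trade for two sigma bonds. It also expected the neighbouring fluorine and chlorine and the quaternary centre to temper that release.

What follows is electronic energy at ωB97M-V/def2-TZVP on geometries from B3LYP-D3(BJ)/def2-SVP in the gas phase, with each barrier counted from the separated molecules, wherever nothing else is named. The exo saddle point, with the formyl group s-cis to the reacting double bond beside it, comes with a barrier of 16.1 kcal/mol at ωB97M-V/def2-TZVP//B3LYP-D3(BJ)/def2-SVP in the gas phase, in electronic energy, above the separated molecules. The blind forecast of 19.5 kcal/mol for the barrier in electronic energy above the separated molecules at ωB97M-V/def2-TZVP//B3LYP-D3(BJ)/def2-SVP in the gas phase came out 3.4 kcal/mol too high.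

Now the kind of energy, one term at a time. Zero-point energy comes in first, with a barrier of 18.0 kcal/mol at ωB97M-V/def2-TZVP//B3LYP-D3(BJ)/def2-SVP in the gas phase, in electronic energy with zero-point energy, above the separated molecules. Enthalpy brings a barrier of 17.3 kcal/mol at ωB97M-V/def2-TZVP//B3LYP-D3(BJ)/def2-SVP in the gas phase, in enthalpy, above the separated molecules. The harmonic route to free energy ends at a barrier of 30.6 kcal/mol at ωB97M-V/def2-TZVP//B3LYP-D3(BJ)/def2-SVP in the gas phase, in free energy (harmonic, 1 atm), above the separated molecules. In the treatment of low modes after Grimme, each vibration's entropy lies between that of a harmonic oscillator and that of a free rotor, the softer the vibration the closer to the rotor, while zero-point energy and enthalpy stay harmonic. That treatment gives a barrier of 31.4 kcal/mol at ωB97M-V/def2-TZVP//B3LYP-D3(BJ)/def2-SVP in the gas phase, in free energy (low modes after Grimme, 1 atm), above the separated molecules. Changing the standard state on the harmonic route brings a barrier of 28.7 kcal/mol at ωB97M-V/def2-TZVP//B3LYP-D3(BJ)/def2-SVP in the gas phase, in free energy (harmonic, 1 M), above the separated molecules. The same change on the Grimme route brings a barrier of 29.5 kcal/mol at ωB97M-V/def2-TZVP//B3LYP-D3(BJ)/def2-SVP in the gas phase, in free energy (low modes after Grimme, 1 M), above the separated molecules.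

Next, the starting point of the count. How far apart do the two zeros lie? Counted from the complex of the two partners the barrier in electronic energy at B3LYP-D3(BJ)/def2-SVP in the gas phase is 3.9 kcal/mol higher than counted from the separated molecules. One caution: in a basis of this size each partner borrows the other's basis functions once the two are close, which lowers the complex and the transition state by a few kcal/mol against the separated molecules (basis-set superposition). So how high is the barrier seen from the complex? The calculation has a barrier of 18.4 kcal/mol at ωB97M-V/def2-TZVP//B3LYP-D3(BJ)/def2-SVP in the gas phase, in electronic energy, above the complex of the two partners. Free energy from that zero comes to a barrier of 22.1 kcal/mol at ωB97M-V/def2-TZVP//B3LYP-D3(BJ)/def2-SVP in the gas phase, in free energy (harmonic, 1 M), above the complex of the two partners.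

Where the step leads is the cyclohexene ring of the product. The path closes with a -44.6 kcal/mol reaction energy at ωB97M-V/def2-TZVP//B3LYP-D3(BJ)/def2-SVP in the gas phase, in electronic energy, between the minima at the two ends of the path. The geometry calculation gives a -41.3 kcal/mol reaction energy at B3LYP-D3(BJ)/def2-SVP in the gas phase, in electronic energy, between the minima at the two ends of the path. The separated species give a -46.9 kcal/mol reaction energy at ωB97M-V/def2-TZVP//B3LYP-D3(BJ)/def2-SVP in the gas phase, in electronic energy, between the separate, relaxed molecules of the two sides. The blind forecast of -34.0 kcal/mol for the reaction energy in electronic energy between the separate, relaxed molecules of the two sides at ωB97M-V/def2-TZVP//B3LYP-D3(BJ)/def2-SVP in the gas phase came out 12.9 kcal/mol too high.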